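The forecaster could see the two drawn structures, the bonds that change, and the method that would be applied. It could see no energy, no distance and no geometry of the saddle point. The starting material is `CCNC(=O)OC`, written with labels as `CCN[C:9](O[CH3:3])=[O:2]`, and the product is `CCN[C@:9]1([OH:2])[CH2:3]O1`. On paper the job is easy to state. The methyl carbon C3 hangs on the ester oxygen, which in turn hangs on the carbonyl carbon C9. C9-C3 forms, so a three-membered ring of C9, C3 and the ester oxygen closes. C3-H3 breaks and O2-H3 forms, which leaves a hydroxyl group on C9 next to the ethylamino group. C9-O2 drops to a single bond. The reacting atoms C9, C3, H3 and O2 make a ring of four.

From these drawings the forecaster reasoned that the step would cost a great deal of energy. It argued that the hydrogen would have to travel between two heavy atoms that come close only as the new carbon-carbon bond is made. It also held that the carbonyl double bond would have to be given up while the small ring closes. In the forecaster's view the nitrogen and the ester oxygen should stabilize the starting carbonyl more than the product carbon, so they should add to the barrier. The forecaster judged that the product would lie well above the starting material, so the saddle point should look like the product. On the lengths, it expected C9-C3 to be on its way to a single bond and C3-H3 to be clearly stretched.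

Now the calculated geometry. The saddle point shows lengths of 2.04 Å for C9-C3 and 0.99 Å for O2-H3 and 2.10 Å for C3-H3 at the transition state. For reference, the hydrogen starts with C3-H3 at 1.10 Å at the reactant end of the path, and the finished ring has C9-C3 at 1.48 Å at the product end of the path. The vibration that carries the molecule over the top appears as a single imaginary frequency of 586i cm-1, and of the stretching of the three forming and breaking bonds in the imaginary mode, C3-H3 makes up 63%.

How far has each bond gone at that point? A word on definitions: bond orders are Wiberg bond orders in the IAO basis and charges are IAO charges, at B3LYP-D3(BJ)/def2-SVP. For the hydrogen transfer, C3-H3 has made 90% of its change in bond order at the transition state, and O2-H3 has made 85% of its change in bond order. For the ring closure, C9-C3 has made 29% of its change in bond order. As for the sequence, along the path C9-C3 lags behind C3-H3, and the path has a single stage. The charges tell what C3 looks like in between: the calculation gives -0.17 e on C3 at the reactant end of the path and -0.50 e on C3 at the transition state.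

Then the cost. For the energies, unless something else is named, an energy here is an electronic energy at ωB97M-V/def2-TZVP on geometries from B3LYP-D3(BJ)/def2-SVP in the gas phase, and a barrier is counted from the minimum at the reactant end of the path. The calculation gives an 81.2 kcal/mol barrier in electronic energy above the minimum at the reactant end of the path at ωB97M-V/def2-TZVP//B3LYP-D3(BJ)/def2-SVP in the gas phase. The product side comes with a reaction energy of 43.9 kcal/mol in electronic energy between the minima at the two ends of the path at ωB97M-V/def2-TZVP//B3LYP-D3(BJ)/def2-SVP in the gas phase. To see how the methods spread, on this one geometry the barrier in electronic energy above the minimum at the reactant end of the path in the gas phase comes to 83.4 kcal/mol at B3LYP-D3(BJ)/def2-SVP, 83.2 kcal/mol at M06-2X/def2-TZVP and 81.2 kcal/mol at ωB97M-V/def2-TZVP.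

That leaves the guesses, one at a time. On the height of the climb, the blind forecast of 80.0 kcal/mol for the barrier in electronic energy above the minimum at the reactant end of the path at ωB97M-V/def2-TZVP//B3LYP-D3(BJ)/def2-SVP in the gas phase came out 1.2 kcal/mol too low, which counts as a hit. On where the saddle point sits along the way, the blind forecast that the transition state would be late holds: the saddle point is late. On the ring-closing distance, the blind forecast of 1.90 Å for C9-C3 at the transition state came out 0.14 Å too short, which counts as a hit. On the bond from carbon to the moving hydrogen, the forecast of 1.42 Å for C3-H3 came out 0.68 Å too short.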